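Which bonds change in the step `COC(OC)[C@:9]1(C(F)(F)F)[CH2:4][C:3](=O)[O:5]1>>COC(OC)[C:9](C(F)(F)F)=[CH2:4].O=[C:3]=[O:5]`, and what reaction energy comes with it? On the left side, C9 carries a trifluoromethyl group and a dimethoxymethyl group and is bonded to the ring oxygen O5; beside it stands the methylene carbon C4, which is bonded to C3, the carbon that carries the carbonyl oxygen. This reactant, `COC(OC)[C@:9]1(C(F)(F)F)[CH2:4][C:3](=O)[O:5]1`, is one molecule with a four-membered ring of three carbons and one oxygen. As drawn, from left to right, this step is a loss of carbon dioxide from a beta-lactone ([2+2] cycloreversion to an alkene). The right side holds two molecules: the alkene `[CH2:4]=[C:9](C(OC)OC)C(F)(F)F` and carbon dioxide, `O=[C:3]=[O:5]`. Two bonds break, C4-C3 and C9-O5. C4-C9 rises to a double bond, and O5-C3 rises to a double bond. Each of these two bonds joins atoms that are already neighbours in the ring, and the carbon dioxide consists of C3, O5 and the carbonyl oxygen. On the right, C4 is the terminal carbon of the alkene. C9 is a stereocentre as drawn on the left; on the right it is a carbon of the double bond and the stereocentre is gone. The geometries, the harmonic frequencies and the energies all come from one level, B3LYP-D3(BJ)/def2-SVP in the gas phase; throughout this class one molecule becomes two; the two reaction energies told here are taken between the separate, relaxed molecules of the two sides, as the product side's energy less the reactant side's. For this step the calculation gives a reaction energy of -8.6 kcal/mol in electronic energy and of -10.9 kcal/mol with zero-point energy: its correction is -2.3 kcal/mol. The correction is a change in zero-point energy, the energy that every vibration keeps even at absolute zero: where one molecule splits, some of its vibrations turn into translation and rotation of the two parts, which takes from the product side's zero-point energy. Over all 8,144 computed steps in which one molecule becomes two, whatever their class, none larger than 24 non-hydrogen atoms, -3.8 kcal/mol is the median correction, and from -5.0 kcal/mol to -2.4 kcal/mol lie four in five; a step of an unknown class can go by this: take 3.8 kcal/mol off its electronic reaction energy, give or take 1.4 kcal/mol. Narrowed to this class (172 counted steps) the median correction is -2.6 kcal/mol and four in five fall between -3.2 kcal/mol and -2.3 kcal/mol; this step's own correction lies at the upper end of that range. The reaction energy with zero-point energy of a further step of this class is estimated by its electronic reaction energy less 2.6 kcal/mol, the margin being 0.6 kcal/mol, as far as that range reaches from the median; the two margins come from how far the corrections scatter; the error of the level itself is in neither. On this step, by the count of molecules alone, -8.6 kcal/mol less 3.8 kcal/mol gives -12.4 kcal/mol, 1.5 kcal/mol from the computed -10.9 kcal/mol: outside the count's margin of 1.4 kcal/mol. The class's rule yields -8.6 kcal/mol less 2.6 kcal/mol, that is -11.2 kcal/mol, and leaves 0.3 kcal/mol to the computed -10.9 kcal/mol: inside the class's margin of 0.6 kcal/mol; on this step the class's rule is the closer of the two.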